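In `C[C:5](C(=[OH+])/[CH:8]=[CH:3]/c1ccccc1)=[CH2:7]>>C[C+:5]1C(O)=[CH:8][C@H:3](c2ccccc2)[CH2:7]1` one bond has to be made, C7-C3, and two double bonds, C7-C5 and C8-C3, each drop to a single bond. The step drawn here, read from left to right, is a Nazarov cyclisation. The reactant, `[CH2:7]=[C:5](C)C(=[OH+])/[CH:8]=[CH:3]/c1ccccc1`, is an open chain of five carbons with a protonated carbonyl group at its centre, and the formal positive charge is drawn on the oxygen of that group. To one side of the oxygen-bearing carbon lies C5, doubly bonded to C7; to the other side lies C8, doubly bonded to C3. The atoms that take part carry different groups. C7 is a methylene end with two hydrogens and no other substituent. C5 bears a methyl group. C8 bears one hydrogen and nothing else. C3 bears one hydrogen and a phenyl group, and the double bond between C8 and C3 is drawn with the phenyl group trans to the oxygen-bearing carbon.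

The two ends of the chain, C7 and C3, are the atoms that meet. C7-C3 forms, and the chain closes on itself. The product, `C[C+:5]1[CH2:7][C@@H:3](c2ccccc2)[CH:8]=C1O`, holds a five-membered carbocycle. Going round it, one passes C5, the oxygen-bearing carbon, C8, C3 and C7. The pair of double bonds that flanked the carbonyl group is gone from the drawing: C7-C5 drops to a single bond, C8-C3 drops to a single bond, and a new carbon-carbon double bond stands between C8 and the oxygen-bearing carbon. The oxygen now belongs to a neutral hydroxyl group on that double bond. The formal positive charge is drawn on C5, which keeps its methyl group and is bonded to C7 and to the oxygen-bearing carbon. C3 has become a stereocentre, drawn with a defined configuration and bonded to C7, C8, its hydrogen and the phenyl group. C7 is now a ring methylene between C5 and C3. The overall charge is unchanged from reactant to product, and no atom enters or leaves.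

Energies are electronic, at B3LYP-D3(BJ)/def2-SVP in the gas phase, counted from the minimum at the reactant end of the path; how far a bond has come means the share made of its change in Wiberg bond order between the path's two ends. This step's barrier is 19.9 kcal/mol and its reaction energy +6.3 kcal/mol. At the saddle point C7-C3 measures 2.03 Å (bond order 0.48). There the forming bond has come 48% of its way; in its class, 48 steps computed alike, the median is 43% and eight of ten lie between 32% and 51%: this step lies inside that span. Halved at the median of their reaction energies, -4.2 kcal/mol, these steps show a median of 36% at the saddle points of the half with the lower reaction energies and of 48% in the other half: in this class the bonds have come less far at the saddle points of the steps with the lower reaction energies; this step is of the half with the higher reaction energies. Its class beside two others computed alike, in the order of their median reaction energies; each gives that median and the median of how far the bonds have come at the saddle points: a gas-phase insertion of a singlet carbene into the O-H bond of a single alcohol molecule, 31 steps: -60.7 kcal/mol, 59%; a [2+2] cycloaddition of two ketenes to a cyclobutane-1,3-dione, 68 steps: -27.8 kcal/mol, 39%; this step's class, 48 steps: -4.2 kcal/mol, 43%. Eight of ten or more of the steps of this step's class keep within 11 points of its median; allow for as much on a next step of the class; less far the lower that next step's reaction energy.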